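Let us begin at the reactant end of the path, with the two partners on the left as drawn and the product on the right: `O=C(C(F)(F)F)/[CH:6]=[S+:8]/[O-:1].C[C:3](C)=[CH:7]CC#N>>C[C:3]1(C)[C@@H:6](C(=O)C(F)(F)F)[S:8][O:1][C@@H:7]1CC#N`. As drawn, from left to right, this step is a 1,3-dipolar cycloaddition of a sulfine (a thiocarbonyl oxide) to an alkene. This sulfine has two forms, and this step starts from the one with the larger group on carbon across from the oxygen; its barrier and reaction energy count from that form alone.

Now take the left side atom by atom. What does the sulfine carry? C6 bears one hydrogen and a carbonyl group, and that carbonyl group bears a trifluoromethyl group. C6 is double-bonded to S8, and S8 is bonded to O1; as you see from the formal charges, S8 is positive and O1 is negative. And the alkene? C3 bears two methyl groups and is double-bonded to C7, and C7 bears one hydrogen and the cyanomethyl group.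

What has to change to reach the right side? You can work that out from the drawing alone. Two bonds form: C6-C3 and O1-C7. In the same step C6-S8 drops to a single bond, and C3-C7 drops to a single bond as well. Follow the atoms round and you have C3, C6, S8, O1 and C7 in a five-membered ring, with both methyl groups still on C3, the carbonyl group still on C6 and the cyanomethyl group still on C7. The drawing of the product shows no formal charge on S8 or O1.

Two conventions come next. The setting, unless another is named: electronic energy, B3LYP-D3(BJ)/def2-SVP, the gas phase, with a barrier measured from the complex of the two partners. Bond orders are Wiberg bond orders in the IAO basis. Along the path the bonds change in one stage.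

Where do C6-C3 and O1-C7 stand near the start of the stretch? 3% of the way along the stretch of the path in which the bonds change, the electronic energy at B3LYP-D3(BJ)/def2-SVP in the gas phase lies 6.4 kcal/mol above the complex of the two partners; C6-C3 measures 2.79 Å (bond order 0.05), O1-C7 measures 2.51 Å (0.07).

Where does the transition state lie? 47% of the stretch of the path in which the bonds change lies before the transition state. How far have the bond changes come there? Judged by how far the bond changes have come at the transition state, 37% on average (under 40% early, over 60% late), the transition state is early; the per cent of the stretch says where it lies on the way, which is another measure. How high is the climb? In the calculation it comes out as a 15.9 kcal/mol barrier above the complex of the two partners, in electronic energy at B3LYP-D3(BJ)/def2-SVP in the gas phase. Beside it stands a 26.9 kcal/mol barrier above the complex of the two partners, in electronic energy at ωB97M-V/def2-TZVP//B3LYP-D3(BJ)/def2-SVP in the gas phase.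

The calculation also fixes the shape of that transition state. The reacting atoms form a ring of five atoms. It is exo, with the cyanomethyl group as the reference group on the alkene, and that group points away from the side of the dipole's middle atom. It is s-trans as well: the non-reacting carbonyl group on C6 has its oxygen on the side of its bond to C6 away from the double bond C6-S8.

Now look at C6-C3 and O1-C7 at the transition state. 47% of the way along the stretch of the path in which the bonds change, the electronic energy at B3LYP-D3(BJ)/def2-SVP in the gas phase lies 15.9 kcal/mol above the complex of the two partners; C6-C3 measures 2.33 Å (bond order 0.32), O1-C7 measures 2.03 Å (0.39).

From the point at 47% of that stretch the energy has 46.8 kcal/mol yet to fall to the minimum at the product end of the path. The calculation gives a reaction energy that comes to -30.9 kcal/mol between the minima at the two ends of the path, in electronic energy at B3LYP-D3(BJ)/def2-SVP in the gas phase. The def2-SVP basis is too small for the bonds of oxidised sulfur. On the same geometries the more reliable ωB97M-V/def2-TZVP gives this step a reaction energy of -26.9 kcal/mol.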